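How high is the barrier of the step `C[Se:2]C.C[C:3](=[O:5])[O:4][OH:9]>>C[Se:2](C)=[O:9].C[C:3]([OH:5])=[O:4]` at each level of theory computed for it, and what is the reaction energy at each?

Two bonds form, Se2-O9 and H9-O5, and two bonds break, O9-H9 and O9-O4. As drawn, from left to right, this step is an oxidation of a selenide to the selenoxide by a peracid. In the peracid, O9 is the terminal oxygen: it carries H9 and is joined to O4, and O4 is joined to C3. O5 is the carbonyl oxygen on C3. Se2 carries two methyl groups in the reactant and gains O9 as a doubly bonded oxygen in the product. H9 ends up on O5. As drawn, O4-C3 rises to a double bond and C3-O5 drops to a single bond, so O4 and O5 exchange their roles in the acid group of the product.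

Three questions are open. How high is the barrier to this oxygen transfer? What is the reaction energy? How far do these numbers differ from level to level?

The saddle point and the minima on both sides were optimised at B3LYP-D3(BJ)/def2-SVP in the gas phase, and every other level here is a single point on those structures. Energies are given in electronic energy at B3LYP-D3(BJ)/def2-SVP in the gas phase, unless something else is named, and a barrier is counted from the separated molecules. For the oxygen transfer, the calculation finds a barrier of 2.5 kcal/mol in electronic energy above the separated molecules at B3LYP-D3(BJ)/def2-SVP in the gas phase. The step comes with a -23.3 kcal/mol reaction energy in electronic energy between the separate, relaxed molecules of the two sides at B3LYP-D3(BJ)/def2-SVP in the gas phase.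

Now the single points, taken one functional after another and then one basis set after another. The first of them brings a barrier of 5.5 kcal/mol in electronic energy above the separated molecules at B3LYP/6-31G(d)//B3LYP-D3(BJ)/def2-SVP in the gas phase. For the two sides of the step it has a -21.2 kcal/mol reaction energy in electronic energy between the separate, relaxed molecules of the two sides at B3LYP/6-31G(d)//B3LYP-D3(BJ)/def2-SVP in the gas phase. Going from B3LYP-D3(BJ)/def2-SVP to B3LYP/6-31G(d)//B3LYP-D3(BJ)/def2-SVP, in electronic energy in the gas phase, raises the barrier, counted from the separated molecules, by 3.0 kcal/mol.

The second single point changes the functional and keeps the basis set of the first. Its result for the saddle point is a barrier of 16.0 kcal/mol in electronic energy above the separated molecules at M06-2X/6-31G(d)//B3LYP-D3(BJ)/def2-SVP in the gas phase. The two sides of the step are then linked by a -20.1 kcal/mol reaction energy in electronic energy between the separate, relaxed molecules of the two sides at M06-2X/6-31G(d)//B3LYP-D3(BJ)/def2-SVP in the gas phase. Going from B3LYP-D3(BJ)/def2-SVP to M06-2X/6-31G(d)//B3LYP-D3(BJ)/def2-SVP, in electronic energy in the gas phase, raises the barrier, counted from the separated molecules, by 13.5 kcal/mol.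

The third single point keeps the functional of the second and changes the basis set. Here the computed saddle point stands at a barrier of 15.8 kcal/mol in electronic energy above the separated molecules at M06-2X/def2-TZVP//B3LYP-D3(BJ)/def2-SVP in the gas phase. The step as a whole comes out with a -30.7 kcal/mol reaction energy in electronic energy between the separate, relaxed molecules of the two sides at M06-2X/def2-TZVP//B3LYP-D3(BJ)/def2-SVP in the gas phase. Going from B3LYP-D3(BJ)/def2-SVP to M06-2X/def2-TZVP//B3LYP-D3(BJ)/def2-SVP, in electronic energy in the gas phase, raises the barrier, counted from the separated molecules, by 13.3 kcal/mol. M06-2X/def2-TZVP puts the barriers of this class too high, and here B3LYP-D3(BJ)/def2-SVP happens to be the better guide: in the gas phase it gives this step an electronic barrier of 2.5 kcal/mol above the separated molecules.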